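A: Look at the groups as drawn: `C(C1CC1)(=O)N(c1c(C)c(S(NC2CCCC2)(=O)=O)cc(-c2[nH]c(sc2)=O)[c:7]1)C[CH:9]=[CH2:8]>>C1C(C1)C(N1c2[c:7](c(-c3csc(=O)[nH]3)cc(S(=O)(NC3CCCC3)=O)c2C)[C@H:9](C1)[CH2:8])=O`. C7 is a ring carbon drawn without hydrogen. Its ring neighbours are the carbon bearing the thiazolone ring and the carbon bearing the nitrogen. That nitrogen also carries a cyclopropanecarbonyl group and the allyl group, whose inner alkene carbon is C9 and whose terminal carbon is C8.

B: Which bonds change?

A: C9-C7 forms, and C8-C9 becomes a single bond. The product is drawn with its radical carbon at C8.

A: As drawn, the step is a closure of a five-membered ring by an aryl radical onto an allyl group.

B: What would one expect from the structures alone?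

A: The forecaster reasoned that a very reactive aryl radical should gain a strong sigma bond at the cost of an alkene pi bond. It concluded that the step should be strongly exothermic, with an early transition state. The forecaster argued that the tether should hold the alkene close to the radical centre.

B: Anything pushing the other way?

A: The forecaster expected some cost from forming the ring. It reasoned that the allyl methylene should pay in torsional energy to swing toward the ring plane. It expected these two costs to raise the barrier somewhat. The forecaster expected the forming bond to be long in an early transition state.

B: Then the transition state: how far apart are C9 and C7?

A: The computed structure shows C9-C7 measuring 2.29 Å at the saddle, beside a C8-C9 distance of 1.35 Å in the transition structure. The guess of 2.32 Å for C9-C7 lay 0.03 Å too long.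

B: And C8-C9 in the reactant and the product?

A: The reactant has C8-C9 of length 1.33 Å at the path's start. The product has C8-C9 of length 1.49 Å at the product end of the path, with C9-C7 measuring 1.52 Å at the product end of the path.

B: How high is the barrier?

A: Here counting starts at the minimum on the reactant side, in gas-phase electronic energy. Both geometries and energies were computed with OrbMol v2, which is a neural network potential. For this step the computation finds a barrier that comes to 4.7 kcal/mol. The blind forecast of 6.5 kcal/mol for the barrier lay 1.8 kcal/mol too high. The barrier rests on a single initial conformer.

B: And the energy of the product side?

A: The step comes with a reaction energy that comes to -31.6 kcal/mol between the minima at either end. The potential stands in for ωB97M-V in def2-TZVPD.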